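The bonds to be made and broken are read from the labels of the reaction as drawn, `[BH3-:5][NH3+:4].Cc1ccc(/[CH:3]=[N:9]/C)cc1>>[BH2:5][NH2:4].Cc1ccc([CH2:3][NH:9]C)cc1`. The step drawn here, read from left to right, is a transfer of two hydrogens from an amine borane to an imine. The left side holds two molecules. The amine borane `[BH3-:5][NH3+:4]` consists of a boron atom, B5, joined by a single bond to a nitrogen atom, N4. B5 carries three hydrogens and a formal negative charge, and N4 carries three hydrogens and a formal positive charge. Two of these six hydrogens move, and are named for the atoms they start on: H5 on B5 and H4 on N4. The imine `C/[N:9]=[CH:3]/c1ccc(C)cc1` has a carbon-nitrogen double bond between C3 and N9. C3 carries one hydrogen and a benzene ring, and that ring has a methyl group at the position para to C3. N9 carries a methyl group and no hydrogen. Two bonds form: H4-N9 joins the hydrogen from N4 to the imine nitrogen, and H5-C3 joins the hydrogen from B5 to the imine carbon. Two bonds break: H4-N4 and B5-H5. C3-N9 drops to a single bond. The ring and the two methyl groups bear no labels, and none of their bonds is among those that change. In the amine on the right, N9 bears the former H4 beside its methyl group, and C3 is a methylene carbon between N9 and the ring, with the former H5 as its second hydrogen. In the other product, B5 and N4 each bear two hydrogens, and neither carries a formal charge as drawn. Electronic energies in the gas phase, barriers from the separated molecules; both levels on geometries from B3LYP-D3(BJ)/def2-SVP. +7.0 kcal/mol: by so much this step's barrier moves from B3LYP-D3(BJ)/def2-SVP, 7.0 kcal/mol, to ωB97M-V/def2-TZVP, 14.0 kcal/mol. The class's own record, 44 steps computed alike: a median move of +7.1 kcal/mol, eight of ten from +6.5 kcal/mol to +8.5 kcal/mol: this step lies inside that span. Add the class's median to a barrier at B3LYP-D3(BJ)/def2-SVP: in eight of ten or more of these steps the sum lay within 1.4 kcal/mol of the barrier at ωB97M-V/def2-TZVP; on a next step of the class allow for as much. Tried on this step: 14.1 kcal/mol expected, 14.0 kcal/mol found at ωB97M-V/def2-TZVP: off by 0.1 kcal/mol, inside the allowance.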